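In `FC(F)(F)[C:6]([CH:9]=[C:5]=[O:4])=[O:10].Cl[C:2]#[CH:1]>>FC(F)(F)[c:6]1[cH:9][c:5](=[O:4])[cH:1][c:2](Cl)[o:10]1`, the trifluoromethyl group sits on C6, the carbonyl carbon that bears O10, and C6 is joined through C9 to the ketene carbon C5, which bears O4. The chlorine sits on C2 of the alkyne, and C1 at the other end carries a hydrogen. Two bonds must form, O10-C2 and C5-C1. The product as drawn has a six-membered ring containing one oxygen. The step drawn here, read from left to right, is a [4+2] cycloaddition of an alpha-oxoketene with an alkyne to a 4H-pyran-4-one.

How high should the barrier be? The forecaster reasoned that C5 would be strongly electrophilic and that the addition would need little distortion of the framework. It expected the barrier to be low beside an ordinary all-carbon cycloaddition. The trifluoromethyl group was thought to lower the barrier further by making the ketene partner a better acceptor. The forecaster judged an alkyne a poorer partner than an alkene, and it thought this chlorinated alkyne not strongly activated. The forecaster inferred a value for the barrier from these opposing points. On the overall energy, the forecaster reasoned that trading pi bonds for sigma bonds would be strongly favourable. It expected the conjugated product ring and the loss of the cumulated ketene double bonds to help, and it concluded that the reaction would be strongly downhill.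

To put numbers on this, unless something else is named, an energy here is an electronic energy at ωB97M-V/def2-TZVP on geometries from B3LYP-D3(BJ)/def2-SVP in the gas phase, and a barrier is counted from the separated molecules. The calculation gives a barrier of 21.2 kcal/mol in electronic energy above the separated molecules at ωB97M-V/def2-TZVP//B3LYP-D3(BJ)/def2-SVP in the gas phase. The blind forecast of 20.0 kcal/mol for the barrier in electronic energy above the separated molecules at ωB97M-V/def2-TZVP//B3LYP-D3(BJ)/def2-SVP in the gas phase came out 1.2 kcal/mol too low, which counts as a hit.

The same saddle point can be quoted in other kinds of energy. Next comes a barrier of 21.8 kcal/mol in electronic energy with zero-point energy above the separated molecules at ωB97M-V/def2-TZVP//B3LYP-D3(BJ)/def2-SVP in the gas phase. Beside it stands a barrier of 21.2 kcal/mol in enthalpy above the separated molecules at ωB97M-V/def2-TZVP//B3LYP-D3(BJ)/def2-SVP in the gas phase. The free energy of activation is the free-energy difference between the saddle point and the starting state of the step. For this quantity the computed result is a barrier of 32.8 kcal/mol in free energy (harmonic, 1 atm) above the separated molecules at ωB97M-V/def2-TZVP//B3LYP-D3(BJ)/def2-SVP in the gas phase. The treatment of the low modes brings a barrier of 33.3 kcal/mol in free energy (low modes after Grimme, 1 atm) above the separated molecules at ωB97M-V/def2-TZVP//B3LYP-D3(BJ)/def2-SVP in the gas phase. A change of standard state brings a barrier of 30.9 kcal/mol in free energy (harmonic, 1 M) above the separated molecules at ωB97M-V/def2-TZVP//B3LYP-D3(BJ)/def2-SVP in the gas phase. With both choices made, the figure is a barrier of 31.5 kcal/mol in free energy (low modes after Grimme, 1 M) above the separated molecules at ωB97M-V/def2-TZVP//B3LYP-D3(BJ)/def2-SVP in the gas phase.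

A second count shows a barrier of 24.9 kcal/mol in electronic energy above the complex of the two partners at ωB97M-V/def2-TZVP//B3LYP-D3(BJ)/def2-SVP in the gas phase. The same zero yields a barrier of 27.2 kcal/mol in free energy (harmonic, 1 atm) above the complex of the two partners at ωB97M-V/def2-TZVP//B3LYP-D3(BJ)/def2-SVP in the gas phase.

The step leads to the product. The path ends with a reaction energy in electronic energy between the minima at the two ends of the path at ωB97M-V/def2-TZVP//B3LYP-D3(BJ)/def2-SVP in the gas phase that comes to -57.7 kcal/mol. The same minima have a reaction energy in electronic energy between the minima at the two ends of the path at B3LYP-D3(BJ)/def2-SVP in the gas phase that comes to -61.3 kcal/mol. The free molecules have a reaction energy in electronic energy between the separate, relaxed molecules of the two sides at ωB97M-V/def2-TZVP//B3LYP-D3(BJ)/def2-SVP in the gas phase that comes to -61.4 kcal/mol. The blind forecast of -58.0 kcal/mol for the reaction energy in electronic energy between the separate, relaxed molecules of the two sides at ωB97M-V/def2-TZVP//B3LYP-D3(BJ)/def2-SVP in the gas phase came out 3.4 kcal/mol too high.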